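At the reactant end of the path, before any bond has started to change, the molecule is `C1=C[C@H](C2CCC2)OC1`, a dihydrofuran with a cyclobutyl group on one of its ring carbons. The reaction as drawn is `C1CC([C@@H:6]2O[CH2:7][CH:3]=[CH:2]2)C1>>C1CC([c:6]2o[cH:7][cH:3][cH:2]2)C1.[H][H]`. The step drawn here, read from left to right, is a loss of dihydrogen from a five-membered ring (a 1,4-elimination across the ring).

The dihydrofuran ring has five members, the oxygen and four carbons. Two of the carbons, C6 and C7, are bonded to the oxygen; C2 is bonded to C6, C3 to C7, and the ring's one double bond is C2-C3. The two hydrogens that go are H6 on C6 and H7 on C7. These two carbons are not alike as drawn. C6 is a stereocentre and carries four different neighbours: H6, the oxygen, C2 and the cyclobutyl group. C7 is a methylene carbon: it carries H7, a second hydrogen that stays on it, the oxygen and C3. The cyclobutyl group stands directly on a reacting atom, and it is the one carbon group outside the ring at any of them. C2 and C3, the two atoms of the double bond, each carry one hydrogen and nothing else outside the ring. The oxygen stands next to both carbons that give up a hydrogen.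

Three bonds to hydrogen are involved: H6-C6 breaks, C7-H7 breaks, and H6-H7 forms, which gives dihydrogen, `[H][H]`. Within the ring, C6-C2 rises to a double bond, C3-C7 rises to a double bond, and C2-C3 drops to a single bond. The ring thus goes from one double bond to two. The cyclobutyl group keeps all of its bonds, its four-membered carbon ring included. C6 ends with the cyclobutyl group, the oxygen and C2 as its neighbours, its stereocentre gone. C7 ends with its remaining hydrogen, the oxygen and C3. The ring product is the furan `c1coc(C2CCC2)c1`, which carries the cyclobutyl group on a carbon bonded to the ring oxygen.

A bond's progress is the share made of its change in Wiberg bond order from end to end of the path; the energies, electronic, in the gas phase, at B3LYP-D3(BJ)/def2-SVP, count from the minimum at the reactant end of the path. 50.1 kcal/mol is the barrier, +10.4 kcal/mol the reaction energy. The saddle point has H6-H7 at 1.06 Å (bond order 0.42), H6-C6 at 1.52 Å (bond order 0.45) and C7-H7 at 1.49 Å (bond order 0.47). On the mean the three forming and breaking bonds have come 47% of their way at the saddle point; the 128 steps of its class computed alike show a median of 47%, eight of ten between 45% and 55%: this step lies inside that span. Up to a reaction energy of +10.1 kcal/mol, their median, these steps make up the less uphill half, with saddle points at a median of 45%; the other half at 48%: in this class the bonds have come less far at the saddle points of the less uphill steps; this step is of the more uphill half. Its class beside two others computed alike, in the order of their median reaction energies; each gives that median and the median of how far the bonds have come at the saddle points: 166 steps of the kind a 1,3-dipolar cycloaddition of a nitrile ylide to an alkene: -61.9 kcal/mol, 23%; 342 steps of the kind a [2+2] cycloaddition of a ketene with a carbonyl compound to a beta-lactone: -30.7 kcal/mol, 34%; this step's own class, 128 steps: +10.1 kcal/mol, 47%. Eight of ten or more of the steps of this step's class keep within 8 points of its median; allow for as much on a next step of the class; less far the less uphill that next step is. At the more reliable ωB97M-V/def2-TZVP the median reaction energy for the 1,3-dipolar cycloaddition of a nitrile ylide to an alkene would be about -70 kcal/mol in place of -61.9 kcal/mol.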